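The bonds that have to be made and broken are read from the reaction as drawn, `C[CH:4]=[CH2:7].C[N:2]1C[CH:5]1[NH2:8]>>[H]/[N:8]=[CH:5]\C[N:2](C)[CH:4](C)[CH3:7]`. C7-H8 and C4-N2 form; N8-H8 and N2-C5 break. C5-N8 rises to a double bond and C4-C7 drops to a single bond.

What does this ask of the two molecules? H8 leaves N8, the nitrogen of the amino group on C5, and ends on C7, the methylene end of the alkene. N2, which carries a methyl group, leaves C5 and ends on C4, the alkene carbon that bears a methyl group. The three-membered ring of the amine, made of N2, C5 and one methylene carbon, opens.

Where was the saddle point of this step located? It and the minima on both sides were optimised at B3LYP-D3(BJ)/def2-SVP. At that saddle point the reacting atoms form a ring of six atoms: H8, N8, C5, N2, C4 and C7. Every other level below is a single point on those geometries.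

Two questions remain open. How high is this saddle point at the level of its own geometry? And by how much does that number differ at the two other levels?

Start with the geometry's own level. Unless something else is named, an energy here is an electronic energy at B3LYP-D3(BJ)/def2-SVP in the gas phase, and a barrier is counted from the separated molecules. For this step the calculation arrives at a barrier in electronic energy above the separated molecules at B3LYP-D3(BJ)/def2-SVP in the gas phase that comes to 45.4 kcal/mol.

What stands at M06-2X/def2-TZVP? Single points on those geometries return a barrier in electronic energy above the separated molecules at M06-2X/def2-TZVP//B3LYP-D3(BJ)/def2-SVP in the gas phase that comes to 59.3 kcal/mol. Going from B3LYP-D3(BJ)/def2-SVP to M06-2X/def2-TZVP//B3LYP-D3(BJ)/def2-SVP, in electronic energy in the gas phase, raises the barrier, counted from the separated molecules, by 13.9 kcal/mol.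

The remaining level is ωB97M-V/def2-TZVP. What does it make of this step? Single points on the same geometries come out as a barrier in electronic energy above the separated molecules at ωB97M-V/def2-TZVP//B3LYP-D3(BJ)/def2-SVP in the gas phase that comes to 58.0 kcal/mol. Going from B3LYP-D3(BJ)/def2-SVP to ωB97M-V/def2-TZVP//B3LYP-D3(BJ)/def2-SVP, in electronic energy in the gas phase, raises the barrier, counted from the separated molecules, by 12.6 kcal/mol.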